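Both reactants are six-membered rings with one sulfur atom in the ring, and the drawn structures differ in a single group. The methoxycarbonyl member reacts as `COC(=O)[C:2]1=[CH:7][CH:8]=[CH:3][CH2:1][S:4]1>>COC(=O)[C:2](/[CH:7]=[CH:8]\[CH:3]=[CH2:1])=[S:4]`, and the 3,5-difluorophenyl member starts from `Fc1cc(F)cc([C:2]2=[CH:7][CH:8]=[CH:3][CH2:1][S:4]2)c1` and ends as `[CH2:1]=[CH:3]/[CH:8]=[CH:7]\[C:2](=[S:4])c1cc(F)cc(F)c1`. The atom labels run the same way in both. The varied group stands on C2. In the methoxycarbonyl member it is joined to C2 through its carbonyl carbon, and in the 3,5-difluorophenyl member through a carbon of the benzene ring.

C2 is bonded to S4, and S4-C1 is the one bond that breaks. The methylene carbon C1 leaves sulfur, and the ring opens to a chain. As drawn, S4-C2 rises to a double bond and C7-C2 drops to a single bond. Along the chain, C8-C7 and C1-C3 rise to double bonds, and C3-C8 drops to a single bond. The varied group therefore sits next to S4, an atom that loses a bond, and in the product it stands on the carbon of the new carbon-sulfur double bond.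

Two questions are open. How high is the barrier to opening each ring, and does the exchange of the group on C2 alter it? And what does the exchange do at the transition state, at the breaking bond and at the sulfur atom beside the varied group?

Energies come first, and unless something else is named, an energy here is an electronic energy at ωB97M-V/def2-TZVP on geometries from B3LYP-D3(BJ)/def2-SVP in the gas phase and a barrier is counted from the reactant at its lowest located minimum. In the calculation, going from the methoxycarbonyl member to the 3,5-difluorophenyl member lowers the barrier in electronic energy above the reactant at its lowest located minimum at ωB97M-V/def2-TZVP//B3LYP-D3(BJ)/def2-SVP in the gas phase by 1.2 kcal/mol, from 35.8 kcal/mol to 34.6 kcal/mol.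

Now the two saddle points, where by bond order is meant the Wiberg bond order in the IAO basis, by charge the IAO charge, at B3LYP-D3(BJ)/def2-SVP. As to their place on the path, the transition state is late in both members.

The breaking bond is the natural place to begin. How far has S4-C1 come in each member, and what charge has C1 acquired? The calculation answers both together: the two members are about the same in the share of its change in bond order that S4-C1 has made and the charge on C1, all at the transition state.

S4 is bonded to C2, the carbon that carries the varied group. What charge does S4 hold at the saddle point? Here the charge on S4 at the transition state of the 3,5-difluorophenyl member, -0.04 e, is more negative than that at the transition state of the methoxycarbonyl member, -0.01 e.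

Where does each step end, once the chain is open? For the two open-chain products, the reaction energy in electronic energy between the reactant and the product, each at its lowest located minimum at ωB97M-V/def2-TZVP//B3LYP-D3(BJ)/def2-SVP in the gas phase for the methoxycarbonyl member, 25.3 kcal/mol, is higher than that for the 3,5-difluorophenyl member, 21.4 kcal/mol.

A second pair of barrier values comes from the functional that supplied the geometries: the barrier in electronic energy above the reactant at its lowest located minimum at B3LYP-D3(BJ)/def2-SVP in the gas phase for the methoxycarbonyl member, 28.5 kcal/mol, is higher than that for the 3,5-difluorophenyl member, 27.4 kcal/mol.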